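The forecaster's first thought on seeing `c12[C@@H]([C@@H](SCc2cccc1)C[N:4](C)CCC[CH2:1][Br:3])Oc1ccccc1Cl>>C1CC[CH2:1][N+:4]1(C)C[C@H]1[C@H](c2c(CS1)cccc2)Oc1ccccc1Cl.[Br-:3]` was that N4 should attack C1 from the back side and expel bromide. The step is a ring closure in which an amine drives out bromide from its own chain. Two bonds change: N4-C1 forms and C1-Br3 breaks. The reactant is neutral and carries a chain of four carbons between N4 and Br3. The product holds a new five-membered ring with a positively charged nitrogen, and bromide stands apart as a separate ion.

The forecaster reasoned that the barrier should carry the cost of a neutral molecule turning into a cation and an anion. It thought bromide should be a good leaving group with a weak carbon-halogen bond. It expected a fairly basic nitrogen and an easily reached C1 to lower the cost too. The forecaster reasoned that only a few rotors in the chain should freeze in the closure. On the other side, the short tether was expected to keep nitrogen, carbon and bromine from lining up, at some extra cost. The large substituent on nitrogen was expected to weaken N4 as an attacker. The nearby sulfur and aryl ether should have slightly weakened it as well. The forecaster judged the balance of these effects and settled on one figure for the barrier. It reasoned that much charge would have to develop at the saddle point. It expected C1-Br3 to be strongly stretched from its usual value. It expected N4-C1 to be fairly short, though not as short as in the product.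

The neural network potential OrbMol v2 produced both geometries and energies. For the energies, the measure is gas-phase free energy (low modes treated after Grimme, at 298 K and 1 atm), from the starting minimum, if nothing else is said. For this ring closure the computation returns a barrier that comes to 24.9 kcal/mol. The blind forecast of 24.0 kcal/mol for the barrier was 0.9 kcal/mol too low. Over the whole step there is a -3.3 kcal/mol reaction energy from the first minimum to the last, where the products remain together as an ion pair. The barrier is that of a single starting conformer.

Next come the two changing bonds. Bond orders are Wiberg's, from GFN2-xTB. The saddle point carries an N4-C1 bond order of 0.34 at the saddle point beside a C1-Br3 bond order of 0.54. In the reactant, the bromine sits on its carbon with C1-Br3 at 1.95 Å at the start of the path. The computed saddle point has C1-Br3 of length 2.51 Å at the saddle. The guess of 2.55 Å for C1-Br3 was 0.04 Å too long. In the product, the closed ring shows N4-C1 at 1.53 Å at the path's product end. The saddle point itself shows an N4-C1 separation of 2.02 Å at the saddle. The guess of 2.05 Å for N4-C1 proved 0.03 Å too long. The potential was built to copy ωB97M-V in def2-TZVPD.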